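`[N-:3]=[N+:4]=[O:5].CC(=O)O[CH:2]=[C:6](C)C>>CC(=O)O[C@H:2]1[O:5][N:4]=[N:3][C:6]1(C)C`

`[N-:3]=[N+:4]=[O:5].COC(=O)[CH:2]=[C:6](C)C>>COC(=O)[C@H:2]1[O:5][N:4]=[N:3][C:6]1(C)C`

Each of the two reactions drawn here, read from left to right, is a 1,3-dipolar cycloaddition of nitrous oxide to an alkene.

Both reactions start from nitrous oxide, the chain N3, N4, O5, drawn with a negative charge on N3 and a positive charge on N4. Both alkenes have a double bond between C2 and C6, in which C6 carries two methyl groups and C2 carries one hydrogen and one other group. The end atoms of the chain attach to the two alkene carbons: the O5-C2 bond forms and the N3-C6 bond forms. The C2-C6 bond drops to a single bond, and the O5-N4 bond drops to a single bond. No pair of bonded atoms is parted. The one group that is changed stands on C2, an atom that gains a bond. In the acetoxy member, an enol acetate, an oxygen atom joins C2 to the carbonyl carbon of an acetyl group. In the methoxycarbonyl member, an unsaturated ester, C2 is bonded directly to a carbonyl carbon that bears a methoxy group. Each product is a five-membered ring of C2, O5, N4, N3 and C6, drawn with no formal charges and with a double bond between N3 and N4, and C2 bears the varied group beside its hydrogen.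

Both media use one set of geometries, optimised in the gas phase; the zero of both barriers is the separated molecules; two barriers that lie 1.0 kcal/mol or less apart count as too close to call; electronic energy and the level B3LYP-D3(BJ)/def2-SVP apply to every barrier here. In the gas phase the calculation gives 24.0 kcal/mol for the acetoxy member and 27.3 kcal/mol for the methoxycarbonyl member, a gap of 3.3 kcal/mol with the acetoxy member as the lower. The barriers in a conductor-like polarizable continuum model of acetonitrile are 24.0 kcal/mol for the acetoxy member and 28.2 kcal/mol for the methoxycarbonyl member; the gap is 4.2 kcal/mol, and the lower barrier is the acetoxy member's. Between the gas phase and the conductor-like model of acetonitrile the two barriers move by 0.0 kcal/mol (the acetoxy member) and +0.9 kcal/mol (the methoxycarbonyl member); the gap, the methoxycarbonyl member's barrier less the acetoxy member's, goes from +3.3 kcal/mol to +4.2 kcal/mol: a move of 0.9 kcal/mol. Among 245 counted pairs that 216 reactions of the class form, the sizes of the moves have these medians: 0.4 kcal/mol for a barrier, 0.5 kcal/mol for a gap; for eight of ten gaps the move is 1.0 kcal/mol or less; of the 136 pairs whose gap is called in the gas phase, the order in the conductor-like model of acetonitrile is the same in 122, the reverse in none and too close to call in 14; this pair is among those counted. Should a further pair of this class come up, the gap in the conductor-like model of acetonitrile is estimated as the gap in the gas phase, plus or minus 1.0 kcal/mol in eight cases of ten; the barriers themselves move no further in this class: 0.4 kcal/mol in the median against 0.5 kcal/mol; these numbers leave aside how near the continuum model comes to the truth. For this pair the gap's move is 0.9 kcal/mol: within the 1.0 kcal/mol that covers eight cases of ten; and the order stands: the lower barrier is the acetoxy member's in the gas phase and in the conductor-like model of acetonitrile.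

How often such an estimate holds was counted on some computed cases of the class; for further cases it may hold less often.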